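How high is the barrier for `COCc1cc(C)[n:4][c:2]([N:8]=[N+:3]=[N-:5])c1>>COCc1cc(C)[n:4]2[c:2](c1)[n:8][n:3][n:5]2`, and what does its transition state look like?

The forecaster pictured the terminal azide nitrogen N5 swinging onto the ring nitrogen N4. Let us take that slowly and begin with the drawing. On the left stands a pyridine ring. C2 sits next to the ring nitrogen N4 and carries the azide chain, which runs from N8 through N3 to N5. The carbon on the other side of N4 bears a methyl group, and the methoxymethyl group stands across the ring from N4. On the right the chain has closed on itself, and N5 is joined to N4. The product carries a five-membered ring fused to the six-membered one. One new bond is drawn, N4-N5, and none is drawn as breaking. The step drawn here, read from left to right, is an azide-tetrazole ring closure.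

What would such a closure cost? The forecaster reasoned that the near-linear azide chain would have to bend toward the angles of the new ring. It also thought that the chain would have to rotate until N5 lay close to N4. It argued that the barrier would be mostly the cost of that bending, with some disturbance of the pyridine ring, paid before the new ring had formed. It expected the methyl group to make N4 slightly more nucleophilic and so to help the attack a little. The methoxymethyl group would be a spectator, in the forecaster's view.

The same picture would also shape the saddle point. The forecaster reasoned that the bending should begin before much bonding had happened, and that N4-N5 should still be rather long there. From this the forecaster concluded that ring closure would be meaningful but incomplete, and that the transition state would be central.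

Now for the height of the climb: unless something else is named, barriers are counted from the reactant at its lowest located minimum and given in electronic energy, in the gas phase, at ωB97M-V/def2-TZVP//B3LYP-D3(BJ)/def2-SVP. Level after level on the same structures (the saddle point and the minima on both sides, from B3LYP-D3(BJ)/def2-SVP), the barrier in electronic energy above the reactant at its lowest located minimum in the gas phase reads 19.4 kcal/mol at B3LYP-D3(BJ)/def2-SVP, 19.2 kcal/mol at PBE0-D3(BJ)/def2-TZVP, 20.0 kcal/mol at ωB97X-D/6-311+G(d,p), 20.9 kcal/mol at ωB97X-D/def2-SVP and 19.3 kcal/mol at ωB97M-V/def2-TZVP. The blind forecast of 22.0 kcal/mol for the barrier in electronic energy above the reactant at its lowest located minimum at ωB97M-V/def2-TZVP//B3LYP-D3(BJ)/def2-SVP in the gas phase was 2.7 kcal/mol too high.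

The calculation also takes the climb out of the gas phase. The barrier, counted from the reactant at its lowest located minimum, falls by 1.3 kcal/mol on the way from the gas phase into a conductor-like polarizable continuum model of acetonitrile, at B3LYP-D3(BJ)/def2-SVP, in electronic energy. A second model of the same solvent comes next. The barrier, counted from the reactant at its lowest located minimum, falls by 2.1 kcal/mol on the way from the gas phase into the SMD (solvation model based on density) continuum model of acetonitrile, at B3LYP-D3(BJ)/def2-SVP, in electronic energy. Toluene gets the same treatment. The barrier, counted from the reactant at its lowest located minimum, moves by 0.7 kcal/mol on the way from the gas phase into a conductor-like polarizable continuum model of toluene, at B3LYP-D3(BJ)/def2-SVP, in electronic energy: the two values count as about the same. With the other model of toluene, the barrier, counted from the reactant at its lowest located minimum, falls by 1.3 kcal/mol on the way from the gas phase into the SMD (solvation model based on density) continuum model of toluene, at B3LYP-D3(BJ)/def2-SVP, in electronic energy.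

And where does the path end? The calculation closes the step with a reaction energy of -6.4 kcal/mol at ωB97M-V/def2-TZVP//B3LYP-D3(BJ)/def2-SVP in the gas phase, in electronic energy, between the reactant and the product, each at its lowest located minimum.

Let us go back to the structures along the way, since the geometry was the second half of your question. The saddle point has a single imaginary frequency of 262i cm-1, and the path runs in one stage. The closed ring at the far end of the path has N4-N5 measuring 1.35 Å at the product end of the path. The optimised saddle point has N4-N5 measuring 2.01 Å at the transition state. The forecast of 1.95 Å for N4-N5 was 0.06 Å too short, which counts as a hit.

Lengths are one measure of the closure, and the electrons give another. By bond order is meant the Wiberg bond order in the IAO basis, by charge the IAO charge, at B3LYP-D3(BJ)/def2-SVP. At the top of the climb the computed structure has a bond order of 0.43 for N4-N5 at the transition state, beside a bond order of 1.17 for C2-N8 and a bond order of 2.10 for N3-N5. Now the two atoms that meet. The reactant has N4 with a charge of -0.34 e at the reactant end of the path and N5 with a charge of -0.14 e. The saddle point has N4 with a charge of -0.20 e at the transition state and N5 with a charge of -0.08 e.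

How far along the path does that place the saddle point? N4-N5 has made 35% of its change in bond order. The blind forecast that the transition state would be central does not hold: the saddle point is early.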